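`C/[CH:1]=[N+:6](/C)[O-:5].COC(=O)[C:7]#[N:3]`

Five atoms make up the ring in which the bonds change: C1, N6 and O5 of one molecule, C7 and N3 of the other. Drawn with labels, the step is `C/[CH:1]=[N+:6](/C)[O-:5].COC(=O)[C:7]#[N:3]>>COC(=O)[C:7]1=[N:3][C@H:1](C)[N:6](C)[O:5]1`. As drawn, from left to right, this step is a 1,3-dipolar cycloaddition of a nitrone to a nitrile.

Which bonds change around that ring? Two bonds form, C1-N3 and O5-C7. C1-N6 drops to a single bond. N3-C7 is drawn as a triple bond on the left and as a double bond on the right. Outside the ring, C1 and N6 each carry a methyl group, and C7 carries the ester group. On the left, N6 bears a formal positive charge and O5 a formal negative one. The product as drawn bears no formal charges.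

How high does the saddle point between these two ends stand? The reader needs a convention before any figure can mean something, and it is this: the level is ωB97M-V/def2-TZVP//B3LYP-D3(BJ)/def2-SVP in the gas phase and the energies are given in electronic energy, unless something else is named; a barrier is counted from the separated molecules. On that footing, the climb comes to an 8.7 kcal/mol barrier in electronic energy above the separated molecules at ωB97M-V/def2-TZVP//B3LYP-D3(BJ)/def2-SVP in the gas phase.

Does the same saddle point keep that figure when the level of theory changes and the structures stay as they are? The calculation answers with five values side by side: on the geometries optimised at B3LYP-D3(BJ)/def2-SVP, the saddle point's and those of the minima on both sides, the barrier in electronic energy above the separated molecules in the gas phase comes to 5.9 kcal/mol at B3LYP-D3(BJ)/def2-SVP, 8.8 kcal/mol at M06-2X/6-311+G(d,p), 5.8 kcal/mol at M06-2X/6-31G(d), 10.0 kcal/mol at M06-2X/def2-TZVP and 8.7 kcal/mol at ωB97M-V/def2-TZVP.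

How does each of the three other levels stand against the level that supplied the geometries? Take them one at a time. In electronic energy in the gas phase, the change from B3LYP-D3(BJ)/def2-SVP to M06-2X/6-31G(d)//B3LYP-D3(BJ)/def2-SVP moves the barrier, counted from the separated molecules, by 0.1 kcal/mol, which counts as about the same. Next, in electronic energy in the gas phase, the change from B3LYP-D3(BJ)/def2-SVP to M06-2X/6-311+G(d,p)//B3LYP-D3(BJ)/def2-SVP raises the barrier, counted from the separated molecules, by 2.9 kcal/mol. Then, in electronic energy in the gas phase, the change from B3LYP-D3(BJ)/def2-SVP to M06-2X/def2-TZVP//B3LYP-D3(BJ)/def2-SVP raises the barrier, counted from the separated molecules, by 4.1 kcal/mol.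

Where does the step lead? It ends at the closed ring of `COC(=O)[C:7]1=[N:3][C@H:1](C)[N:6](C)[O:5]1`, with C1-N3 and O5-C7 as its new bonds.

The step has a reaction energy in electronic energy between the minima at the two ends of the path at ωB97M-V/def2-TZVP//B3LYP-D3(BJ)/def2-SVP in the gas phase that comes to -19.1 kcal/mol.

The same path shows a reaction energy in electronic energy between the minima at the two ends of the path at B3LYP-D3(BJ)/def2-SVP in the gas phase that comes to -14.9 kcal/mol.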